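`C[Si](C)(C)[C:9]1=[CH:3][C@@H:10]2[O:8][C:7](=O)[C@H:4]1[CH:5]=[C:1]2Br>>C[Si](C)(C)[c:9]1[cH:3][cH:10][c:1](Br)[cH:5][cH:4]1.O=[C:7]=[O:8]`

`C[Si](C)(C)[C:9]1=[CH:3][C@@H:10]2[O:8][C:7](=O)[C@H:4]1[CH:5]=[CH:1]2>>C[Si](C)(C)[c:9]1[cH:3][cH:10][cH:1][cH:5][cH:4]1.O=[C:7]=[O:8]`

Read from left to right, both reactions drawn here are of one class: each is a retro-Diels-Alder loss of carbon dioxide from the bicyclic adduct of a 2-pyrone and an alkyne.

Both the bromo member and the hydrogen member share one skeleton, with the same trimethylsilyl group on C9. Each starting molecule has two bridgehead carbons, C4 and C10, linked by three bridges of two atoms each: the alkene carbons C9 and C3, the alkene carbons C5 and C1, and the lactone unit of C7 and O8, where C7 carries the carbonyl oxygen. In both members two bonds break, C4-C7 and C10-O8, and the drawing shows no new bond between atoms that were apart. C7 leaves with both its oxygens as carbon dioxide, and O8-C7 rises to a double bond. The ring of C1, C3, C10, C4, C5 and C9 stays behind as a benzene ring.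

The one group that differs stands on C1: a bromine atom in the bromo member, a hydrogen atom in the hydrogen member. C1 loses no bond as drawn, but it is bonded directly to C10, which loses its bond to O8. The second product of the bromo member is a benzene ring with bromine para to the trimethylsilyl group, and that of the hydrogen member is phenyltrimethylsilane.

All barriers here are electronic energies from one level, B3LYP-D3(BJ)/def2-SVP; the energies in both media rest on the geometries optimised in the gas phase; no lower barrier is named where the two lie within 1.0 kcal/mol; either member's barrier starts from the reactant at its lowest located minimum.

The barriers in the gas phase are 15.3 kcal/mol for the bromo member and 13.9 kcal/mol for the hydrogen member; the hydrogen member's is the lower by 1.4 kcal/mol.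

In a conductor-like polarizable continuum model of acetonitrile the calculation gives 14.4 kcal/mol for the bromo member and 12.9 kcal/mol for the hydrogen member: the two lie 1.5 kcal/mol apart, and the hydrogen member has the lower barrier.

Between the gas phase and the conductor-like model of acetonitrile the two barriers move by -0.9 kcal/mol (the bromo member) and -1.0 kcal/mol (the hydrogen member): the gap (the hydrogen member's barrier less the bromo member's) goes from -1.4 kcal/mol to -1.5 kcal/mol and so moves by 0.1 kcal/mol.

With 329 pairs of 247 reactions of this class counted, 1.0 kcal/mol is the median size of a barrier's move and 0.4 kcal/mol that of a gap's; eight of ten gaps move by 0.7 kcal/mol or less; the order that is called in the gas phase, in 129 pairs, stands in the conductor-like model of acetonitrile in 109, is turned round in none and is too close to call in 20; this pair is among those counted.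

If a further pair of this class is in question, carry the gap over from the gas phase to the conductor-like model of acetonitrile unchanged and allow 0.7 kcal/mol, which covers eight cases of ten; a single barrier is another matter: its median move, 1.0 kcal/mol, is at least twice the gap's, 0.4 kcal/mol; what is counted is what the change of medium does to a pair's gap, not the error of the continuum model.

Here the gap moves by 0.1 kcal/mol, which is within the allowance of 0.7 kcal/mol; the pair's order holds: the hydrogen member has the lower barrier in the gas phase and in the conductor-like model of acetonitrile.

How often such an estimate holds was counted on some computed cases of the class; for further cases it may hold less often.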